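The structures of `C[CH:2]=[N+:8]=[N-:7].C[C:5](C1CCCC1)=[CH2:9]>>C[C@@H:2]1[N:8]=[N:7][C@@:5](C)(C2CCCC2)[CH2:9]1` say what sits on each reacting atom. C2 carries a methyl group and one hydrogen and is joined to N8, which bears the formal positive charge, while N7 at the end of the chain bears the formal negative one. On the alkene, C9 is a bare methylene end, and C5 carries a methyl group and a cyclopentyl group, with no hydrogen.

What has to change can be read off as well. Two bonds form, C2-C9 and N7-C5: the carbon with one hydrogen meets the methylene end, and the charged nitrogen end meets the carbon with two groups. C2-N8 drops to a single bond, and C9-C5 drops to a single bond in the same step. The two nitrogens stay joined to each other, now in a ring between C2 and C5, and both formal charges are gone on the right. The cyclopentyl ring keeps all its bonds as drawn. The step drawn here, read from left to right, is a 1,3-dipolar cycloaddition of a diazo compound to an alkene.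

How high does the saddle point stand above the two separated molecules, and how far does that number differ from one level to another? The saddle point, at which the reacting atoms form a ring of five atoms, and the minima on both sides were optimised at B3LYP-D3(BJ)/def2-SVP; every other level is a single point on those structures. The level is B3LYP-D3(BJ)/def2-SVP in the gas phase, the energies are given in electronic energy and a barrier is counted from the separated molecules, unless something else is named. The calculation arrives at an 11.2 kcal/mol barrier at B3LYP-D3(BJ)/def2-SVP in the gas phase, in electronic energy, above the separated molecules.

What do the other levels give for this saddle point? The next level to try bears the name of the geometry's own, minus its dispersion term. Its single point gives a 19.2 kcal/mol barrier at B3LYP/def2-SVP//B3LYP-D3(BJ)/def2-SVP in the gas phase, in electronic energy, above the separated molecules. Another name and another basis set come next, with a 12.9 kcal/mol barrier at PBE0-D3(BJ)/def2-TZVP//B3LYP-D3(BJ)/def2-SVP in the gas phase, in electronic energy, above the separated molecules. The remaining level yields a 15.0 kcal/mol barrier at ωB97M-V/def2-TZVP//B3LYP-D3(BJ)/def2-SVP in the gas phase, in electronic energy, above the separated molecules.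

Where does the product lie relative to the separated reactants? The optimised structures give a -37.4 kcal/mol reaction energy at B3LYP-D3(BJ)/def2-SVP in the gas phase, in electronic energy, between the separate, relaxed molecules of the two sides. Beside it stands a -29.3 kcal/mol reaction energy at B3LYP/def2-SVP//B3LYP-D3(BJ)/def2-SVP in the gas phase, in electronic energy, between the separate, relaxed molecules of the two sides. Then comes a -42.2 kcal/mol reaction energy at PBE0-D3(BJ)/def2-TZVP//B3LYP-D3(BJ)/def2-SVP in the gas phase, in electronic energy, between the separate, relaxed molecules of the two sides. The list closes with a -43.3 kcal/mol reaction energy at ωB97M-V/def2-TZVP//B3LYP-D3(BJ)/def2-SVP in the gas phase, in electronic energy, between the separate, relaxed molecules of the two sides.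

How large is each difference in the barrier, measured from the geometry's own level? The dispersion term comes up for question in its own right. At B3LYP-D3(BJ)/def2-SVP, in electronic energy, the D3(BJ) dispersion term lowers the barrier, counted from the separated molecules, by 8.0 kcal/mol. For the next level, in electronic energy in the gas phase, the change from B3LYP-D3(BJ)/def2-SVP to PBE0-D3(BJ)/def2-TZVP//B3LYP-D3(BJ)/def2-SVP raises the barrier, counted from the separated molecules, by 1.7 kcal/mol. And for the remaining one, in electronic energy in the gas phase, the change from B3LYP-D3(BJ)/def2-SVP to ωB97M-V/def2-TZVP//B3LYP-D3(BJ)/def2-SVP raises the barrier, counted from the separated molecules, by 3.8 kcal/mol.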